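What can be said before any number? Start with the partners as drawn. `C[C:6](C)=[N+:1]=[N-:2]` has two methyl groups on its carbon end C6, then N1 in the middle and N2 at the free terminus. `C1COC([C:3]#[CH:9])O1` has a triple bond between C3 and C9: C9 carries a hydrogen, and C3 carries a ring of five atoms holding two oxygens, the cyclic acetal group. What has to be known first is how these ends can meet, and two pairings exist.

In the substituted carbon at carbon path, drawn as `C[C:6](C)=[N+:1]=[N-:2].C1COC([C:3]#[CH:9])O1>>C[C:6]1(C)[N:1]=[N:2][CH:9]=[C:3]1C1OCCO1`, C6-C3 forms and N2-C9 forms, which gives `C[C:6]1(C)[N:1]=[N:2][CH:9]=[C:3]1C1OCCO1`, with the acetal group on the ring carbon bonded to C6. In the substituted carbon at nitrogen path, C6-C9 forms and N2-C3 forms, which gives `C[C:6]1(C)[CH:9]=[C:3](C2OCCO2)[N:2]=[N:1]1`, with the acetal group on the ring carbon bonded to N2. On both paths C6-N1 drops to a single bond and C3-C9 drops to a double bond.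

Which pairing would the structures point to? The forecaster assumed that C6 would act as the nucleophilic end. The forecaster reasoned that the two oxygens of the acetal group would polarize the triple bond and leave C9 as the better site for attack by C6. The forecaster argued that C6 approaching C3 would force the two methyl groups against the acetal ring. It reasoned that C6 approaching C9 would keep these two groups on opposite corners of the forming ring. It thought that N2 could approach C3 at small cost. The forecaster expected that the substituted carbon at nitrogen path would have the lower barrier.

What has to be known now is the barrier on each path. The setting, unless another is named: electronic energy, ωB97M-V/def2-TZVP//B3LYP-D3(BJ)/def2-SVP, the gas phase, with a barrier measured from the complex of the two partners. The blind forecast that the substituted carbon at nitrogen path would have the lower barrier does not hold: the barrier in electronic energy above the complex of the two partners at ωB97M-V/def2-TZVP//B3LYP-D3(BJ)/def2-SVP in the gas phase on the substituted carbon at carbon path, 14.8 kcal/mol, and that on the substituted carbon at nitrogen path, 14.9 kcal/mol, are about the same.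

Two barriers say nothing yet about the saddle points themselves. The next thing to ask about is the transition state of each path, where the reacting atoms form a ring of five atoms. Bond orders are Wiberg bond orders in the IAO basis, at B3LYP-D3(BJ)/def2-SVP. How far has each new bond come? C6-C3 has covered 26% of the way to its product bond order at the transition state of the substituted carbon at carbon path, and N2-C9 has covered 23% of the way to its product bond order. Is that pair of numbers a real difference? At the transition state of the substituted carbon at carbon path, C6-C3 and N2-C9 are about equally far along. And with the atoms paired the other way? C6-C9 has covered 28% of the way to its product bond order at the transition state of the substituted carbon at nitrogen path, and N2-C3 has covered 20% of the way to its product bond order.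

With both saddle points in view, the sceptic's question returns: how far apart do the two barriers really lie? The barrier in electronic energy above the complex of the two partners at ωB97M-V/def2-TZVP//B3LYP-D3(BJ)/def2-SVP in the gas phase of the substituted carbon at nitrogen path and that of the substituted carbon at carbon path lie 0.1 kcal/mol apart, which counts as about the same. The substituted carbon at carbon path and the substituted carbon at nitrogen path lie too close to name a winner.

Can the structures of the two transition states still tell the paths apart? Take the overall progress of the new bonds first: the mean share of their change in bond order that the two forming bonds have made at the transition state of the substituted carbon at carbon path, 25%, and that at the transition state of the substituted carbon at nitrogen path, 24%, are about the same. The transition state is early in both paths. How evenly is the bond making shared out between the two new bonds? The synchronicity at the transition state of the substituted carbon at nitrogen path, 0.83, is smaller than that at the transition state of the substituted carbon at carbon path, 0.93.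

What about the far ends of the paths, the two products? The reaction energy in electronic energy between the minima at the two ends of the path at ωB97M-V/def2-TZVP//B3LYP-D3(BJ)/def2-SVP in the gas phase on the substituted carbon at carbon path, -58.7 kcal/mol, and that on the substituted carbon at nitrogen path, -57.9 kcal/mol, are about the same.

One pair of numbers remains. The calculation also offers a barrier on the substituted carbon at carbon path of 13.3 kcal/mol in electronic energy above the complex of the two partners at B3LYP-D3(BJ)/def2-SVP in the gas phase. Beside it stands a barrier on the substituted carbon at nitrogen path of 14.5 kcal/mol in electronic energy above the complex of the two partners at B3LYP-D3(BJ)/def2-SVP in the gas phase.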